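What can be trusted before any number is known? Only what the drawing shows. In `CC(C)/[CH:9]=[S+:7]/[O-:2]` the carbon C9 carries an isopropyl group and one hydrogen and is bonded to S7. S7 carries O2, with a formal plus charge on S7 and a formal minus charge on O2. In `[CH:3]#[C:5]C(C)(C)C` the triple bond runs between C5, which carries a tert-butyl group, and C3, which carries a hydrogen. The drawn product is a ring of five atoms with sulfur and oxygen side by side.

What has to be settled is which alkyne carbon goes to which end. On the path named substituted carbon at oxygen, C9-C3 forms and O2-C5 forms: `CC(C)/[CH:9]=[S+:7]/[O-:2].CC(C)(C)[C:5]#[CH:3]>>CC(C)[C@H:9]1[S:7][O:2][C:5](C(C)(C)C)=[CH:3]1`. On the path named substituted carbon at carbon, C9-C5 forms and O2-C3 forms: `CC(C)/[CH:9]=[S+:7]/[O-:2].CC(C)(C)[C:5]#[CH:3]>>CC(C)[C@H:9]1[S:7][O:2][CH:3]=[C:5]1C(C)(C)C`. Each path makes two new bonds, and on each C9-S7 drops to a single bond and C3-C5 drops to a double bond. The two products differ in where the tert-butyl group stands in the ring.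

What could one say from the structures alone? The forecaster reasoned that two branched groups would get in each other's way if C5 joined C9. The forecaster thought that the bare O2 would be the better end for C5. It reasoned that the oxygen end would be the electron-rich one and the carbon end the electron-poor one. The forecaster argued that C5 would be the alkyne carbon a nucleophile prefers and C3 the better partner for an electrophile. The forecaster expected that the substituted carbon at oxygen path would have the lower barrier. The forecaster judged that the two arguments would reinforce each other and give a clear gap.

Now the barriers. Unless something else is named, an energy here is an electronic energy at ωB97M-V/def2-TZVP on geometries from B3LYP-D3(BJ)/def2-SVP in the gas phase, and a barrier is counted from the separated molecules. The blind forecast that the substituted carbon at oxygen path would have the lower barrier holds: the barrier in electronic energy above the separated molecules at ωB97M-V/def2-TZVP//B3LYP-D3(BJ)/def2-SVP in the gas phase on the substituted carbon at oxygen path, 19.9 kcal/mol, is lower than that on the substituted carbon at carbon path, 25.9 kcal/mol. As for the size of the gap, the blind forecast of 3.5 kcal/mol for the gap by which the substituted carbon at oxygen path would lie below the other, both barriers taken in electronic energy above the separated molecules at ωB97M-V/def2-TZVP//B3LYP-D3(BJ)/def2-SVP in the gas phase, came out 2.5 kcal/mol too small.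

A sceptic wants the result stated plainly. The substituted carbon at oxygen path is favoured over the substituted carbon at carbon path, of the paths computed, and the barrier in electronic energy above the separated molecules at ωB97M-V/def2-TZVP//B3LYP-D3(BJ)/def2-SVP in the gas phase of the substituted carbon at oxygen path lies 6.0 kcal/mol below that of the substituted carbon at carbon path. What happens to the two barriers on a second reading? The barrier in electronic energy above the separated molecules at B3LYP-D3(BJ)/def2-SVP in the gas phase on the substituted carbon at carbon path, 14.9 kcal/mol, is higher than that on the substituted carbon at oxygen path, 8.5 kcal/mol. And what of the products, once the rings are closed? The reaction energy in electronic energy between the separate, relaxed molecules of the two sides at ωB97M-V/def2-TZVP//B3LYP-D3(BJ)/def2-SVP in the gas phase on the substituted carbon at carbon path, -49.6 kcal/mol, is higher than that on the substituted carbon at oxygen path, -55.2 kcal/mol.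

Next come the two transition states, where on both paths the reacting atoms form a ring of five atoms. How far has each forming bond come? Bond orders are Wiberg bond orders in the IAO basis and charges are IAO charges, at B3LYP-D3(BJ)/def2-SVP. The transition state is early in both paths. The mean share of their change in bond order that the two forming bonds have made at the transition state of the substituted carbon at carbon path, 32%, and that at the transition state of the substituted carbon at oxygen path, 30%, are about the same. Do the two forming bonds of a path keep pace with each other? The synchronicity at the transition state of the substituted carbon at oxygen path, 0.71, is smaller than that at the transition state of the substituted carbon at carbon path, 0.99. Which bond is in front on each path? At the transition state of the substituted carbon at oxygen path, O2-C5 is less advanced than C9-C3, and at the transition state of the substituted carbon at carbon path, O2-C3 and C9-C5 are about equally far along.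

What remains to be known is how the charge is spread at these transition states. The alkyne carbons show -0.26 e on C3 at the transition state of the substituted carbon at oxygen path and 0.05 e on C5. The same two atoms show -0.13 e on C3 at the transition state of the substituted carbon at carbon path and -0.11 e on C5. At the oxygen end the paths can be set directly side by side: the charge on O2 at the transition state of the substituted carbon at oxygen path, -0.75 e, is more negative than that at the transition state of the substituted carbon at carbon path, -0.68 e. Does the charge on O2 at the transition state go along with the barrier?

In this pair the lower barrier in electronic energy above the separated molecules at ωB97M-V/def2-TZVP//B3LYP-D3(BJ)/def2-SVP in the gas phase goes with the more negative charge on O2 at the transition state.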